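In the reactant `C[C@:8]12C[C@@H]([N+](=O)[O-])[C@H:7]([N:1]=[N:3]1)[N:6]=[N:5]2`, C8 bears a methyl group, C7 bears a hydrogen, and a nitro group stands on the ring carbon next to C7; a methylene carbon links that carbon to C8. The reaction as drawn is `C[C@:8]12C[C@@H]([N+](=O)[O-])[C@H:7]([N:1]=[N:3]1)[N:6]=[N:5]2>>C[C:8]1=[N:3][N:1]=[CH:7][C@H]([N+](=O)[O-])C1.[N:6]#[N:5]`. The step drawn here, read from left to right, is a retro-Diels-Alder loss of dinitrogen from the bicyclic adduct of an azine and an alkene. C7 and C8 are the bridgeheads, joined by three two-atom bridges: the nitro-bearing carbon with the methylene carbon, N1 with N3, and N6 with N5, each nitrogen pair drawn with a double bond. Two bonds break, C8-N5 and N6-C7, and N5 and N6 depart as dinitrogen, `N#N`, with a triple bond between them. In the six-membered ring that remains, C8-N3 rises to a double bond, C7-N1 rises to a double bond, and N1-N3 drops to a single bond. In the product `C[C:8]1=[N:3][N:1]=[CH:7][C@H]([N+](=O)[O-])C1`, C8 now bears the methyl group beside its double bond to N3, and C7 a hydrogen beside its double bond to N1. Both barriers are electronic energies in the gas phase, counted from the reactant at its lowest located minimum, on geometries from B3LYP-D3(BJ)/def2-SVP. At B3LYP/def2-SVP this step's barrier is 8.2 kcal/mol, at B3LYP-D3(BJ)/def2-SVP 8.3 kcal/mol: a move by +0.1 kcal/mol. The class's own record, 376 steps computed alike: a median move of +0.3 kcal/mol, eight of ten from +0.1 kcal/mol to +0.6 kcal/mol: this step lies at the lower edge of that span. In the median the class hardly moves, by +0.3 kcal/mol: what matters is the allowance; for a next step of this class computed alike, add the class's median to its barrier at B3LYP/def2-SVP and allow 0.3 kcal/mol either way for the barrier at B3LYP-D3(BJ)/def2-SVP: the sum lay that near in eight of ten or more of the steps counted. On this step itself the barrier at B3LYP/def2-SVP lies 0.1 kcal/mol from the one at B3LYP-D3(BJ)/def2-SVP; the median added brings it to 8.5 kcal/mol, 0.2 kcal/mol away: within the allowance; for this one step adding the median widens the miss. This step is one of the 376 steps counted.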